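`CO[B:9](OC)[C@H:1]1[CH:8]=[CH:2][CH:5]=[C:4]1c1ccncc1>>CO[B:9](OC)[C@@H:8]1[CH:1]=[C:4](c2ccncc2)[CH:5]=[CH:2]1`

`CO[B:9](OC)[C@H:1]1[CH:8]=[CH:2][CH:5]=[C:4]1OC>>CO[B:9](OC)[C@@H:8]1[CH:1]=[C:4](OC)[CH:5]=[CH:2]1`

The two reactions shown share their class: either one, taken from left to right as drawn, is a [1,5]-sigmatropic shift of a boryl group around a cyclopentadiene ring.

Both the 4-pyridyl member and the methoxy member have a ring of five carbons carrying a dimethoxyboryl group, on each side of the arrow. On the left-hand side of each reaction, boron B9 stands on C1, a ring carbon with one hydrogen that takes part in neither ring double bond. The right-hand side is an isomer of the left-hand side, with B9 on C8, and C1 is now a double-bonded ring carbon. The right-hand side has the new bond B9-C8, and B9-C1 breaks. In the ring, C8-C2 drops to a single bond and C5-C4 drops to a single bond; C1-C4 rises to a double bond and C2-C5 rises to a double bond. These changes are the same in both reactions.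

The one group that is changed stands on C4: a 4-pyridyl group, joined through a ring carbon, in the 4-pyridyl member, and a methoxy group, joined through its oxygen, in the methoxy member. C4 is itself an end of C1-C4 and of C5-C4, on both sides. On the left-hand side, C4 is next to C1, the carbon holding boron. On the right-hand side, C1 stands between C4 and C8, the carbon holding boron, and the group on C4 is one atom further off from boron.

Gas phase and electronic energy are common to the four reaction energies; lower means further towards the negative; at 1.0 kcal/mol or less apart, two reaction energies are too close to call; a reaction energy is, for both members, the difference between the reactant and the product, each at its lowest located minimum, left-hand side subtracted from right-hand side; at neither level is a structure relaxed again: reactants and products stand as optimised at B3LYP-D3(BJ)/def2-SVP.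

The reaction energies at M06-2X/def2-TZVP are 2.5 kcal/mol (the 4-pyridyl member) and 1.0 kcal/mol (the methoxy member): a difference of 1.5 kcal/mol, and the methoxy member lies lower.

At ωB97M-V/def2-TZVP the reaction energy of the 4-pyridyl member is 2.4 kcal/mol and that of the methoxy member 0.9 kcal/mol; the two differ by 1.5 kcal/mol, with the methoxy member the lower.

The difference, the methoxy member's reaction energy less the 4-pyridyl member's, is what a formal exchange would cost or give: the methoxy member's reaction forwards together with the 4-pyridyl member's backwards.

From M06-2X/def2-TZVP to ωB97M-V/def2-TZVP, -0.1 kcal/mol is the shift of the 4-pyridyl member's reaction energy and -0.1 kcal/mol that of the methoxy member's; the difference is -1.5 kcal/mol both times: unchanged to the tenth.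

In this class, where 71 pairs of 53 reactions are counted, this change of level shifts a reaction energy by 0.1 kcal/mol and the difference within a pair by 0.2 kcal/mol, median sizes; in eight pairs out of ten the difference changes by at most 0.3 kcal/mol; for the 40 pairs that can be ranked at M06-2X/def2-TZVP, the ranking at ωB97M-V/def2-TZVP is the same in 31, reversed in none and too close to call in 9; that count includes this pair.

If a further pair from the class is to be judged, the difference at M06-2X/def2-TZVP serves as the estimate at ωB97M-V/def2-TZVP, to within 0.3 kcal/mol eight times out of ten; the lower member stays the lower in 31 of 40 pairs that can be ranked; for a single reaction energy the median shift, 0.1 kcal/mol, is not above the 0.2 kcal/mol by which a difference changes; whether either level is right in itself, these counts do not say.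

In this pair the difference is the same to the tenth at both settings, within the rule's 0.3 kcal/mol; at M06-2X/def2-TZVP as at ωB97M-V/def2-TZVP, the lower reaction energy belongs to the methoxy member.

How often such an estimate holds was counted on some computed cases of the class; for further cases it may hold less often.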